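State where the transition state of this reaction lies on its path and how high its barrier is: `C=[C:6](C)[O:3]CC.[H]/N=[CH:1]\C>>[H]/N=[C:1](\C)[C:6](=C)C.CC[OH:3]`.

At the reactant end stand the two partners with all their drawn bonds in place. One partner, `C=[C:6](C)[O:3]CC`, has C6 joined by a double bond to a methylene carbon, by a single bond to a methyl group and by a single bond to O3, and O3 carries an ethyl group. The other partner, `[H]/N=[CH:1]\C`, has C1 joined to H1, to a methyl group and by a double bond to a nitrogen that carries its own hydrogen. Neither partner carries a formal charge.

The product side of the drawing holds `[H]/N=[C:1](\C)[C:6](=C)C` and `CC[OH:3]`. In the former, C1 carries its methyl group and its double bond to nitrogen, and C6 stands on C1 in the place of H1; C6 keeps its methylene carbon and its methyl group. In the latter, O3 keeps its ethyl group and carries the former H1.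

Reading the two sides against each other gives four changing bonds. C1-C6 forms, O3-H1 forms, H1-C1 breaks and O3-C6 breaks. The nitrogen, its hydrogen, the methylene carbon and the ethyl group appear in none of these four bonds. In the transition state the reacting atoms form a ring of four atoms, with C1 joined to C6, C6 to O3, O3 to H1 and H1 to C1.

Numbers are needed from here on. What follows is electronic energy at B3LYP-D3(BJ)/def2-SVP in the gas phase wherever nothing else is named, with each barrier counted from the complex of the two partners. The bond orders are of Wiberg's kind, in the IAO basis and the charges are IAO charges.

On the climb, look at the four contacts of that ring: C1-C6, O3-H1, H1-C1 and O3-C6. 24% into the stretch of the path in which the bonds change, the electronic energy at B3LYP-D3(BJ)/def2-SVP in the gas phase stands at 56.5 kcal/mol above the complex of the two partners; C1-C6 is 2.21 Å long (bond order 0.10), O3-H1 is 1.53 Å long (0.09), H1-C1 is 1.10 Å long (0.78), O3-C6 is 1.55 Å long (0.88).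

Where does the transition state lie? The transition state lies at 45% of the stretch of the path in which the bonds change. How far have the four bonds changed at that place? The four forming and breaking bonds have made 58% of their change in bond order at the transition state, on average: by that measure (under 40% early, over 60% late) it is central; where it lies on the way, in per cent of the stretch, is another measure. How high does it stand? The calculation finds a barrier in electronic energy above the complex of the two partners at B3LYP-D3(BJ)/def2-SVP in the gas phase that comes to 89.8 kcal/mol, and beside it stands a barrier in electronic energy above the complex of the two partners at ωB97M-V/def2-TZVP//B3LYP-D3(BJ)/def2-SVP in the gas phase that comes to 93.9 kcal/mol. The path runs in one stage.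

On the other side of the transition state the atoms to read are again C1, H1, O3 and C6. 76% into the stretch of the path in which the bonds change, the electronic energy at B3LYP-D3(BJ)/def2-SVP in the gas phase stands at 70.1 kcal/mol above the complex of the two partners; C1-C6 is 1.92 Å long (bond order 0.76), O3-H1 is 0.97 Å long (0.80), H1-C1 is 2.01 Å long (0.03), O3-C6 is 1.80 Å long (0.32). At 76% of that stretch the path is not yet at its end: the energy there lies 78.9 kcal/mol above the minimum at the product end of the path. The calculation gives a reaction energy of -8.8 kcal/mol in electronic energy between the minima at the two ends of the path at B3LYP-D3(BJ)/def2-SVP in the gas phase.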